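What could the forecaster see? The structures, the bonds that change, the level, the medium and what was asked. It saw no number of the calculation. I take the same drawing: `C1(Cc2ccccc2C1)[C@H]1NC(=O)[C@@H](CC(C)C)N(C1=O)[CH:5][c:3]1ccc(cc1F)F.C([CH:4]=[CH2:7])#N>>c1ccc2c(CC([C@H]3NC([C@@H](CC(C)C)N([C@@H:5]([c:3]4c(F)cc(F)cc4)[CH2:7][CH:4]C#N)C3=O)=O)C2)c1`.

The step is an addition of a carbon radical to an alkene with an acceptor group.

I read the drawing. C5 bears one hydrogen, the difluorophenyl ring at C3 and an amide nitrogen. C7 is the methylene end of acrylonitrile. C4 bears the cyano group. The new bond is C5-C7, and C4 is the radical carbon in the product.

Now the forecaster's reasoning. The forecaster reasoned that the spin at C5 would spread into the aryl ring. It thought the lone pair on nitrogen would donate as well. It thought the acyl group on nitrogen would temper that donation. To the forecaster this radical looked stabilised and nucleophilic. It argued that a polar match with the electron-poor alkene should lower the barrier. Against that, it expected the new bond to sacrifice benzylic and nitrogen stabilisation. The forecaster expected the aryl ring and the amide plane to twist during pyramidalisation at C5. It reasoned that attack at the methylene end would limit this cost. It assumed that soft motions between the partners would be lost at the tighter transition state. It thought this would add to the electronic barrier. The forecaster concluded with one value for the free energy barrier. The forecaster judged the transition state to be early because the step should be favourable. It reasoned that the stabilised radical would push it slightly later than a simple alkyl radical would. The forecaster guessed one value for C5-C7 at that transition state.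

Now the calculation. I fix the frame: the scale is gas-phase free energy (low modes treated after Grimme, at 298 K and 1 atm), from the two partners' complex. A neural network potential named OrbMol v2 provided both energies and geometries.

How high is the step? The computation returns a barrier that comes to 13.7 kcal/mol. The blind guess of 9.0 kcal/mol for the barrier ended up 4.7 kcal/mol too low. A single conformer and arrangement of the partners was followed, and a lower one may exist.

Next, the balance of the step. I write down a reaction energy that comes to -12.0 kcal/mol from the first minimum to the last.

Now the geometry. In the drawing C7-C4 falls to a single bond. I note C7-C4 at 1.33 Å at the start of the path, C7-C4 measuring 1.37 Å at the transition state and C7-C4 measuring 1.49 Å in the path's last minimum.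

C5-C3 is drawn single on both sides. For that bond I note C5-C3 at 1.42 Å in the path's first minimum, C5-C3 measuring 1.46 Å at the saddle and C5-C3 measuring 1.51 Å at the product end.

Then the new bond. C5-C7 forms in this step. I note a C5-C7 length of 1.54 Å at the path's product end. Beside it I set C5-C7 measuring 2.16 Å at the saddle. The guess of 2.30 Å for C5-C7 turned out 0.14 Å too long. The potential mimics ωB97M-V in def2-TZVPD.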